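Student: How high is the barrier for closing `N[c:8]1[n:2][cH:6][nH][c:3]1N` to `NC1=NC2NC12N`, and how does that number depend on the level it is quoted at?

Tutor: Begin with the bonds. C3-C6 forms, and it is the only new bond of the step. No bond breaks. In the reactant, `N[c:8]1[n:2][cH:6][nH][c:3]1N`, C3 and C6 both belong to a five-membered ring and are both bonded to the ring nitrogen that carries a hydrogen. Joining them across the ring therefore cuts it in two. In the product, `N[C:8]1=[N:2][CH:6]2N[C:3]12N`, a three-membered ring of C3, C6 and that nitrogen shares the C3-C6 edge with a four-membered ring of C3, C6, N2 and C8. The two amino groups stay where they were, one on C3 and one on C8, and the product is drawn with a double bond between C8 and N2.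

Now to the questions. How high is the saddle point of this closure above the reactant? How does the value differ among the levels at which it is evaluated? A convention is needed here: what follows is electronic energy at B3LYP-D3(BJ)/def2-SVP in the gas phase wherever nothing else is named, with each barrier counted from the minimum at the reactant end of the path.

The saddle point and the minima on both sides were optimised at B3LYP-D3(BJ)/def2-SVP, and the other levels are single points on those structures. For this ring closure, keeping the structures of the saddle point and of the minima on both sides as B3LYP-D3(BJ)/def2-SVP gave them, the barrier in electronic energy above the minimum at the reactant end of the path in the gas phase is 89.2 kcal/mol at B3LYP-D3(BJ)/def2-SVP, 88.7 kcal/mol at B3LYP/def2-SVP and 85.9 kcal/mol at ωB97M-V/def2-TZVP.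

What does the dispersion term contribute? Comparing the two levels that share a basis set, at B3LYP-D3(BJ)/def2-SVP, in electronic energy, the D3(BJ) dispersion term moves the barrier, counted from the minimum at the reactant end of the path, by 0.5 kcal/mol, which counts as about the same.

And the third level? Here, going from B3LYP-D3(BJ)/def2-SVP to ωB97M-V/def2-TZVP//B3LYP-D3(BJ)/def2-SVP, in electronic energy in the gas phase, lowers the barrier, counted from the minimum at the reactant end of the path, by 3.4 kcal/mol.

What about the product side? At the geometry's own level the closure has a reaction energy of 64.4 kcal/mol in electronic energy between the minima at the two ends of the path at B3LYP-D3(BJ)/def2-SVP in the gas phase. With the dispersion term left out, the calculation finds a reaction energy of 63.9 kcal/mol in electronic energy between the minima at the two ends of the path at B3LYP/def2-SVP//B3LYP-D3(BJ)/def2-SVP in the gas phase. The remaining single points yield a reaction energy of 58.3 kcal/mol in electronic energy between the minima at the two ends of the path at ωB97M-V/def2-TZVP//B3LYP-D3(BJ)/def2-SVP in the gas phase.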